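The cyclobutyl member: `C[N+:2](C)([O-:8])[CH2:3]/[CH:9]=[CH:1]/C1CCC1>>C[N:2](C)[O:8][C@@H:1](C1CCC1)[CH:9]=[CH2:3]`

The cyclopropyl member: `C[N+:2](C)([O-:8])[CH2:3]/[CH:9]=[CH:1]/C1CC1>>C[N:2](C)[O:8][C@@H:1](C1CC1)[CH:9]=[CH2:3]`

Read from left to right, both reactions drawn here are of one class: each is a [2,3]-Meisenheimer rearrangement of an allylic amine oxide.

One thing separates the two structures: the cyclobutyl member carries a four-membered carbon ring where the cyclopropyl member carries a three-membered one. The rest of the drawing is identical. Each molecule is an amine oxide. N2 has a formal positive charge and holds two methyl groups, the oxygen O8 with its formal negative charge, and the methylene carbon C3. C3 is joined to C9, and C9 is doubly bonded to C1, which closes off the allylic chain. The ring is attached through one of its carbons directly to C1, and C1 is an atom that gains a bond. So the changed group stands right on a reacting atom.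

In both reactions the C1-O8 bond forms and the N2-C3 bond breaks. The C1-C9 bond drops to a single bond and the C9-C3 bond rises to a double bond. Each product is a neutral molecule with no formal charges. Its oxygen links the dimethylamino nitrogen to C1, and C1 now holds the ring, a hydrogen, O8 and a terminal vinyl group made of C9 and C3.

Each structure is the one optimised in the gas phase, with the solvent model added by a single-point calculation; gaps of 1.0 kcal/mol or less are left uncalled; every barrier below is an electronic energy at B3LYP-D3(BJ)/def2-SVP; for either member a barrier is the height above the reactant at its lowest located minimum.

The cyclobutyl member's barrier stands at 9.7 kcal/mol and the cyclopropyl member's at 9.9 kcal/mol in the gas phase: the two lie 0.2 kcal/mol apart, too close to call.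

The cyclobutyl member comes to a barrier of 16.4 kcal/mol in a conductor-like polarizable continuum model of acetonitrile, the cyclopropyl member to one of 14.9 kcal/mol, a gap of 1.5 kcal/mol with the cyclopropyl member as the lower.

Set against the gas phase, the conductor-like model of acetonitrile moves the cyclobutyl member's barrier by +6.7 kcal/mol and the cyclopropyl member's by +5.0 kcal/mol; taken as the cyclopropyl member's barrier less the cyclobutyl member's, the gap is +0.2 kcal/mol in the gas phase and -1.5 kcal/mol in the conductor-like model of acetonitrile, a move of 1.7 kcal/mol.

Over 128 counted pairs, made of 81 reactions of this class, 4.5 kcal/mol is the median size of a barrier's move and 0.8 kcal/mol that of a gap's; eight of ten gaps move by 1.3 kcal/mol or less; where the gap is called in the gas phase, in 64 pairs, the order holds in the conductor-like model of acetonitrile in 56, turns in none and is too close to call in 8; this pair is one of those counted.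

Where a further pair of the class comes in, the gap in the conductor-like model of acetonitrile is usually found within 1.3 kcal/mol of the gap in the gas phase; a single barrier is another matter: its median move, 4.5 kcal/mol, is at least twice the gap's, 0.8 kcal/mol; what is counted is what the change of medium does to a pair's gap, not the error of the continuum model.

Worked on this pair: a move of 1.7 kcal/mol, beyond the allowance of 1.3 kcal/mol; too close to call in the gas phase, the pair's order is called in the conductor-like model of acetonitrile: the cyclopropyl member has the lower barrier.

How often such an estimate holds was counted on some computed cases of the class; for further cases it may hold less often.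

Outside that comparison, on the same geometries, the more reliable ωB97M-V/def2-TZVP gives gas-phase barriers of 21.0 kcal/mol for the cyclobutyl member and 20.1 kcal/mol for the cyclopropyl member.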